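Reading the drawing, groups first: in the sulfine `C/[C:6](=[S+:7]\[O-:5])C(C)C`, C6 carries a methyl group and an isopropyl group, and in the alkyne `[CH:9]#[C:3]C(F)(F)F`, C3 carries a trifluoromethyl group while C9 carries a hydrogen. The step as drawn is `CC(C)/[C:6](C)=[S+:7]/[O-:5].FC(F)(F)[C:3]#[CH:9]>>CC(C)[C@:6]1(C)[S:7][O:5][CH:9]=[C:3]1C(F)(F)F`. As drawn, from left to right, this step is a 1,3-dipolar cycloaddition of a sulfine (a thiocarbonyl oxide) to an alkyne. This sulfine has two forms, and this step starts from the one with the larger group on carbon across from the oxygen; its barrier and reaction energy count from that form alone. On the sulfine, C6 is double-bonded to S7 and S7 is single-bonded to O5, with a formal plus charge on S7 and a formal minus charge on O5. On the alkyne, C3 and C9 share a triple bond. Two bonds form: C6-C3 links the sulfine carbon to the substituted alkyne carbon, and O5-C9 links the sulfine oxygen to the alkyne carbon that bears the hydrogen. C6-S7 drops to a single bond, and C3-C9 drops to a double bond. The product `CC(C)[C@:6]1(C)[S:7][O:5][CH:9]=[C:3]1C(F)(F)F` has a five-membered ring, running C6, S7, O5, C9, C3 and back to C6, and it is drawn with no formal charges. C6 is drawn there as a stereocentre, with its configuration specified. The structures are the gas-phase ones throughout, and a solvent model is laid on them in single-point calculations; all barriers rest on electronic energies from B3LYP-D3(BJ)/def2-SVP; each barrier stands above the separated molecules. For this step the calculation gives a barrier of 8.3 kcal/mol in the gas phase and of 10.3 kcal/mol in a conductor-like polarizable continuum model of toluene, and the shift is +2.0 kcal/mol. Taking the 695 counted steps of the class together, the median shift of the barrier is +1.7 kcal/mol; eight of ten lie between +0.9 kcal/mol and +2.3 kcal/mol; this step is one of the counted; it lies within that span. When a further step of the class is taken up, its barrier in the gas phase plus 1.7 kcal/mol stands for the one in the conductor-like model of toluene, the margin being 0.8 kcal/mol (so far does the span reach from its median); the margin is on the shift alone, not on how true the continuum model is. On the present step 8.3 kcal/mol plus 1.7 kcal/mol comes out at 10.0 kcal/mol, beside 10.3 kcal/mol computed in the conductor-like model of toluene, so that 0.3 kcal/mol lies between the two, inside the margin; with nothing added the gap would be 2.0 kcal/mol. A basis as small as def2-SVP describes oxidised sulfur poorly. B3LYP-D3(BJ)/def2-SVP puts this step's gas-phase barrier too low: on the same geometries ωB97M-V/def2-TZVP gives 19.5 kcal/mol.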